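The same two molecules start both paths: `C[C:1]#[N+:5][CH2-:2]` and `c1ccc(S[CH:8]=[CH2:3])cc1`. What differs is which end of one meets which end of the other. Read the chain molecule atom by atom: C1 carries the methyl group and is triply bonded to N5, N5 bears a formal plus charge, and C2 is a methylene end with a formal minus charge. The other molecule is an alkene with two distinct ends. C8 carries the sulfur and its phenyl ring, and C3 is a bare methylene end.

Two carbon-carbon bonds have to form, and the ends can be matched in two ways. On the path named substituted carbon at unsubstituted carbon, drawn as `C[C:1]#[N+:5][CH2-:2].c1ccc(S[CH:8]=[CH2:3])cc1>>C[C:1]1=[N:5][CH2:2][C@H:8](Sc2ccccc2)[CH2:3]1`, C1-C3 and C2-C8 form. On the path named substituted carbon at substituted carbon, drawn as `C[C:1]#[N+:5][CH2-:2].c1ccc(S[CH:8]=[CH2:3])cc1>>C[C:1]1=[N:5][CH2:2][CH2:3][C@H:8]1Sc1ccccc1`, C1-C8 and C2-C3 form. On each path C3-C8 drops to a single bond, and C1-N5 drops from a triple to a double bond. Each product as drawn is a five-membered ring holding one nitrogen. For anyone planning such a ring, the question is where the sulfur ends up. In `C[C:1]1=[N:5][CH2:2][CH2:3][C@H:8]1Sc1ccccc1` the carbon with the sulfur is bonded directly to C1. In `C[C:1]1=[N:5][CH2:2][C@H:8](Sc2ccccc2)[CH2:3]1` it is bonded to C2, with C3 between it and C1.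

That leaves several open questions. How far have the new bonds come at each transition state? How high is each barrier? Can the calculation separate the two paths, and where do their transition states differ?

Bonds come before energies, and the terms need fixing: by bond order is meant the Wiberg bond order in the IAO basis, by charge the IAO charge, at B3LYP-D3(BJ)/def2-SVP. Take the path that joins C1 to C3 and C2 to C8. In the calculation, C1-C3 has made 25% of its change in bond order at the transition state of the substituted carbon at unsubstituted carbon path, and C2-C8 has made 19% of its change in bond order.

Now the rival path, which joins C1 to C8 and C2 to C3. Here C1-C8 has made 20% of its change in bond order at the transition state of the substituted carbon at substituted carbon path, and C2-C3 has made 24% of its change in bond order. Which of these two new bonds has come further? C2-C3 and C1-C8 are about equally far along at the transition state of the substituted carbon at substituted carbon path.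

Next comes the height of each pass, measured from one shared starting point. Unless something else is named, an energy here is an electronic energy at ωB97M-V/def2-TZVP on geometries from B3LYP-D3(BJ)/def2-SVP in the gas phase, and a barrier is counted from the separated molecules. Set side by side in the calculation, the barrier in electronic energy above the separated molecules at ωB97M-V/def2-TZVP//B3LYP-D3(BJ)/def2-SVP in the gas phase on the substituted carbon at substituted carbon path, 3.4 kcal/mol, and that on the substituted carbon at unsubstituted carbon path, 3.6 kcal/mol, are about the same. As a single gap, the barrier in electronic energy above the separated molecules at ωB97M-V/def2-TZVP//B3LYP-D3(BJ)/def2-SVP in the gas phase of the substituted carbon at unsubstituted carbon path and that of the substituted carbon at substituted carbon path lie 0.2 kcal/mol apart, which counts as about the same.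

Which way do the two molecules join, then? The substituted carbon at substituted carbon path and the substituted carbon at unsubstituted carbon path lie too close to name a winner.

Where do the transition states stand on the way from starting materials to ring? The transition state is early in both paths.

What about the charges on the chain ends? The two paths are about the same in the charge on C1 and the charge on C2, all at the transition state.

The alkene ends are the atoms to compare next, taking the carbon with the sulfur and then the methylene end. The computed structure of the one path holds -0.27 e on C8 at the transition state of the substituted carbon at substituted carbon path and -0.30 e on C3. The computed structure of the other holds -0.30 e on C8 at the transition state of the substituted carbon at unsubstituted carbon path and -0.28 e on C3.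

Then there are the two finished rings, with the sulfur in its two different places. For these, the reaction energy in electronic energy between the separate, relaxed molecules of the two sides at ωB97M-V/def2-TZVP//B3LYP-D3(BJ)/def2-SVP in the gas phase on the substituted carbon at unsubstituted carbon path, -78.9 kcal/mol, is higher than that on the substituted carbon at substituted carbon path, -80.0 kcal/mol.

A second pair of barriers stands beside the first: the barrier in electronic energy above the separated molecules at B3LYP-D3(BJ)/def2-SVP in the gas phase on the substituted carbon at substituted carbon path, 0.4 kcal/mol, and that on the substituted carbon at unsubstituted carbon path, 0.8 kcal/mol, are about the same.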